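`C=[C:3](C)[CH:7](N(N)N)[OH:6]`

Three groups sit on C7 in `C=[C:3](C)[CH:7](N(N)N)[OH:6]` besides its own hydrogen: a hydroxyl group, made up of O6 and H6; a nitrogen that carries two amino groups; and the alkene carbon C3. Right next to it, C3 bears a methyl group and is doubly bonded to a methylene end. O6 is bonded to C7 and H6 and to nothing else. The molecule has no ring as drawn. On the other side of the arrow stand two molecules, `C=[CH:3]C` and `NN(N)[CH:7]=[O:6]`. What is called its class here: steps of two public data sets, computed anew, whose bonds form, break and change in order between the same elements and in the same pattern as this one's.

One molecule splits into two here, and the cut runs through the carbon skeleton. C3-C7 breaks. In the same step H6-O6 breaks and C3-H6 forms, which carries H6 from the oxygen over to the alkene carbon. C7-O6 rises to a double bond. Four atoms take part in these changes, C3, C7, O6 and H6, and at the saddle point these reacting atoms form a ring of four atoms. The three nitrogens carry no labels in the reaction: the nitrogen on C7 keeps its bond to that carbon and both of its amino groups. The methyl group and the methylene end on C3 likewise stay as drawn. What is new in the products is a hydrogen on C3 in propene, in the place where C7 was attached, and a carbonyl group at C7, which now bears O6 as a doubly bonded oxygen, its own hydrogen and the nitrogen.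

Both barriers are electronic energies in the gas phase, counted from the minimum at the reactant end of the path, on geometries from B3LYP-D3(BJ)/def2-SVP. 67.3 kcal/mol at B3LYP/def2-SVP, 68.0 kcal/mol at B3LYP-D3(BJ)/def2-SVP: this step's barrier moves by +0.7 kcal/mol between the two. Its class, 194 steps computed alike, has a median of 0.0 kcal/mol for that change, with eight of ten from -0.4 kcal/mol to +0.4 kcal/mol: this step lies over the upper end of that span. The class's median move, 0.0 kcal/mol, is small: what counts on a next step of this class computed alike is the allowance: the barrier at B3LYP/def2-SVP with the median added came within 0.4 kcal/mol of the barrier at B3LYP-D3(BJ)/def2-SVP in eight of ten or more of these steps. For this step the sum did not come within the allowance: 67.3 kcal/mol, 0.7 kcal/mol from its barrier at B3LYP-D3(BJ)/def2-SVP; taken as it is, the barrier at B3LYP/def2-SVP misses that at B3LYP-D3(BJ)/def2-SVP by 0.7 kcal/mol; this step is itself among the 194 steps counted.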